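Question: for `O=c1o[cH:3][c:5](C(F)(F)F)[cH:6][cH:1]1.c1coc([C:8]#[CH:2])n1>>O=C1O[C@H:3]2[C:5](C(F)(F)F)=[CH:6][C@@H:1]1[C:8](c1ncco1)=[CH:2]2`, which bonds between the labelled atoms are made, which change their order, and how high is the barrier of this step? As drawn, from left to right, this step is a Diels-Alder reaction of a 2-pyrone with an alkyne. C1-C8 and C3-C2 have to be made; these two new single bonds are all that forms, and no bond is broken outright. The pyrone `O=c1[cH:1][cH:6][c:5](C(F)(F)F)[cH:3]o1` is a six-membered ring of five carbons and one oxygen. Its carbonyl carbon is bonded to the ring oxygen and to C1, and the ring oxygen is also bonded to C3. Going round the ring from C3, one meets C5, C6 and C1, and these four carbons make up the diene, with C3 and C1 as its two ends. C3, C6 and C1 each bear one hydrogen, and C5 bears the trifluoromethyl group. In the alkyne `[CH:2]#[C:8]c1ncco1`, C2 is the terminal carbon and bears one hydrogen. C8 bears the oxazole, a five-membered ring attached through its carbon between oxygen and nitrogen. The oxazole-bearing C8 is joined to C1, the diene end beside the carbonyl carbon, and the terminal C2 is joined to C3, the diene end beside the ring oxygen. C5-C3 drops to a single bond, and so does C1-C6. C6-C5 rises to a double bond, and the triple bond C8-C2 becomes a double bond. The product holds a new six-membered carbocycle with two double bonds, bridged across C3 and C1 by the intact oxygen and carbonyl link. C3 and C1 are now bridgehead carbons, each still bearing its hydrogen.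

The geometries come from B3LYP-D3(BJ)/def2-SVP; the barriers, electronic energies in the gas phase, count from the separated molecules. At M06-2X/def2-TZVP this step's barrier is 21.4 kcal/mol, at ωB97M-V/def2-TZVP 20.8 kcal/mol: a move by -0.6 kcal/mol. The class's own record, 163 steps computed alike: a median move of -0.5 kcal/mol, eight of ten from -1.0 kcal/mol to -0.1 kcal/mol: this step lies inside that span. The class's median move, -0.5 kcal/mol, is small: what counts on a next step of this class computed alike is the allowance: the barrier at M06-2X/def2-TZVP with the median added came within 0.5 kcal/mol of the barrier at ωB97M-V/def2-TZVP in eight of ten or more of these steps. For this step the sum is 20.9 kcal/mol and the barrier at ωB97M-V/def2-TZVP 20.8 kcal/mol: 0.1 kcal/mol apart, within the allowance; taken as it is, the barrier at M06-2X/def2-TZVP misses that at ωB97M-V/def2-TZVP by 0.6 kcal/mol; this step is one of the 163 steps counted.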